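What has to change, bond by bond, in `COC(OC)[C:3](=[CH2:9])[CH2:7][O:5][C:6](OC)=[S:2]>>COC(OC)[C:3]([CH2:9][S:2][C:6](OC)=[O:5])=[CH2:7]`?

The bond to make is S2-C9 and the bond to break is O5-C7. The step drawn here, read from left to right, is a [3,3] rearrangement of an O-allylic thiono compound to the S-allylic thiolo compound, drawn as one step.

Start with the molecule on the left, `[CH2:9]=[C:3]([CH2:7][O:5][C:6](=[S:2])OC)C(OC)OC`. Its methylene end, C9, is doubly bonded to C3, and a second carbon, C7, carries O5. O5 links C7 to C6, and C6 is a thiocarbonyl carbon, doubly bonded to S2. On the right stands `[CH2:7]=[C:3]([CH2:9][S:2][C:6](=[O:5])OC)C(OC)OC`, an isomer of that molecule: C9 now carries S2, S2 links C9 to C6, and C6 is doubly bonded to O5, while C7 has become the methylene end, doubly bonded to C3.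

Follow the chain S2, C6, O5, C7, C3, C9, which has six atoms. S2-C9 joins its two ends, and O5-C7 is the link at its middle. The two flanking pairs of bonds change as well: C6-O5 rises to a double bond and S2-C6 drops to a single bond, and on the carbon side C7-C3 rises to a double bond and C3-C9 drops to a single bond. C3 bears a dimethoxymethyl group, a carbon with two methoxy groups on it, and C6 bears a methoxy group.

Each reaction energy is the difference between the reactant and the product, each at its lowest located minimum: what the product side has, less what the reactant side has; in this class one molecule becomes another; everything here is at B3LYP-D3(BJ)/def2-SVP in the gas phase, the geometries and harmonic frequencies too. For this step the calculation gives a reaction energy of -15.0 kcal/mol in electronic energy and of -15.5 kcal/mol with zero-point energy: its correction is -0.5 kcal/mol. Every vibration keeps some energy even at absolute zero, its zero-point energy; the number of molecules stays the same, so no free motion is traded for vibration: the correction comes from vibrations that have grown stiffer or softer. Over all 14,077 computed steps in which one molecule becomes another, whatever their class, none larger than 26 non-hydrogen atoms, the middle one of the corrections is 0.0 kcal/mol; four in five stay between -0.9 kcal/mol and +1.8 kcal/mol; so a step of no known class is estimated by its electronic reaction energy unchanged, with 1.8 kcal/mol as the margin. Narrowed to this class (344 counted steps) the median correction is -0.8 kcal/mol and four in five fall between -1.0 kcal/mol and -0.7 kcal/mol; this step's own correction lies over that range. For a further step of the class: take 0.8 kcal/mol off its electronic reaction energy to obtain the one with zero-point energy; margin 0.2 kcal/mol (how far that range reaches from its median); what the margin covers is the correction's spread, not the error of a reaction energy. Here the rule by the count of molecules leaves -15.0 kcal/mol as it stands, and the calculation gives -15.5 kcal/mol: a gap of 0.5 kcal/mol, inside that rule's margin of 1.8 kcal/mol. By the class's rule the estimate is -15.0 kcal/mol less 0.8 kcal/mol, or -15.8 kcal/mol: a gap of 0.3 kcal/mol to the computed -15.5 kcal/mol, outside that rule's margin of 0.2 kcal/mol; here the class's rule comes nearer.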